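The bonds to be made and broken stand in the labels of `CC(=O)[N-:9][N+:8](C)=[CH2:7].C[C:3]#[C:5]CO>>CC(=O)[N:9]1[N:8](C)[CH2:7][C:5](CO)=[C:3]1C`. One molecule is neutral overall and holds a chain of three reacting atoms, C7, N8 and N9, with formal charges on both nitrogens. C7 is a methylene end, joined by a double bond to N8. N8 carries a methyl group and the formal positive charge. N9 carries the formal negative charge and an acetyl group, whose carbonyl carbon is bonded directly to it. The other molecule is a small alcohol whose triple bond joins C3 and C5. C3 bears a methyl group, and C5 bears a hydroxymethyl group. Between the two molecules, C7-C5 forms at one end of the chain and N9-C3 forms at the other. C7-N8 drops to a single bond, and C5-C3 drops to a double bond. No pair of bonded atoms comes apart. The product contains a new five-membered ring. In it, N8 and N9 carry no formal charge, C7 is a methylene between N8 and C5, and C3 and C5 share the ring's double bond. The numbers of 30 reactions of our own computing, each, as drawn, a 1,3-dipolar cycloaddition of an azomethine imine to an alkyne, stand together on a card (a summary in numbers, counted over reactions of one class) of this reaction's class; without exception they pair an azomethine imine with ethyne or a disubstituted alkyne. The level is ωB97M-V/def2-TZVP//B3LYP-D3(BJ)/def2-SVP in the gas phase, the energies are electronic, and a barrier counts from the separated molecules. The barriers on the card centre on a median of 11.4 kcal/mol and, for eight of ten, stay between 8.5 kcal/mol and 13.8 kcal/mol. For a member left out, the estimate by the others' median lies 1.9 kcal/mol from its calculated barrier on the mean; it comes within two kcal/mol for 53% of the members. Made without this reaction, the estimate is 11.3 kcal/mol. Computed, this reaction's barrier comes to 13.8 kcal/mol. Against the card's middle eight tenths this barrier lies at the span's upper edge, within 0.1 kcal/mol of that end. The estimate missed by 2.5 kcal/mol, too low; that is larger than the card's mean error of 1.9 kcal/mol. At the saddle point, C7-C5: between 2.11 Å and 2.28 Å in eight of ten of the card's reactions, 2.17 Å by the card's estimate, 2.17 Å in the calculation; N9-C3: between 2.30 Å and 2.55 Å in eight of ten of the card's reactions, 2.39 Å by the card's estimate, 2.43 Å in the calculation.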